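`[H]/[N:1]=[C:5](\NC)[C:7](C)=O`

Bonds to keep straight for this step: N1-C7 forms, C5-C7 breaks. That is the whole skeleton change as drawn. The reaction is `[H]/[N:1]=[C:5](\NC)[C:7](C)=O>>C[NH+]=[C-:5][NH:1][C:7](C)=O`.

Reading the reactant `[H]/[N:1]=[C:5](\NC)[C:7](C)=O`: C5 carries three things, the imine nitrogen N1 with its hydrogen, a methylamino group, and the acetyl carbon C7. In the product `C[NH+]=[C-:5][NH:1][C:7](C)=O` the acetyl group sits on N1, which keeps its hydrogen. C5 is left with two neighbours only, N1 and the methylamino nitrogen, and it is drawn with a formal negative charge next to a positively charged nitrogen. So the acetyl carbon moves from C5 to the adjacent atom N1. The reacting atoms N1, C5 and C7 form a ring of three atoms at the saddle point. C5-N1 is drawn double in the reactant and then drops to a single bond in the product, while the bond from C5 to the methylamino nitrogen rises from single to double.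

Note to self on how the numbers were made: the saddle point and the minima on both sides were optimised at B3LYP-D3(BJ)/def2-SVP in the gas phase, and every other level is a single point on those structures.

Questions I want answered. How high is the barrier for the acetyl shift at the geometry's own level? What does each other level give for it? What is the reaction energy between the two minima? And by how much does each level differ from the starting one?

Convention before any energies: what follows is electronic energy at B3LYP-D3(BJ)/def2-SVP in the gas phase wherever nothing else is named, with each barrier counted from the minimum at the reactant end of the path.

Barriers, taken as one list: with the saddle point and the minima on both sides kept as optimised at B3LYP-D3(BJ)/def2-SVP, the barrier in electronic energy above the minimum at the reactant end of the path in the gas phase comes to 52.5 kcal/mol at B3LYP-D3(BJ)/def2-SVP, 51.7 kcal/mol at B3LYP/def2-SVP, 51.3 kcal/mol at M06-2X/def2-TZVP and 52.1 kcal/mol at ωB97M-V/def2-TZVP.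

Reaction energies next, in the same order of levels. At the geometry's own level the calculation finds a reaction energy in electronic energy between the minima at the two ends of the path at B3LYP-D3(BJ)/def2-SVP in the gas phase that comes to 17.8 kcal/mol. Leaving the dispersion term out of the name, there is a reaction energy in electronic energy between the minima at the two ends of the path at B3LYP/def2-SVP//B3LYP-D3(BJ)/def2-SVP in the gas phase that comes to 17.1 kcal/mol. The third entry is a reaction energy in electronic energy between the minima at the two ends of the path at M06-2X/def2-TZVP//B3LYP-D3(BJ)/def2-SVP in the gas phase that comes to 16.8 kcal/mol. The fourth is a reaction energy in electronic energy between the minima at the two ends of the path at ωB97M-V/def2-TZVP//B3LYP-D3(BJ)/def2-SVP in the gas phase that comes to 16.7 kcal/mol.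

Now the shifts of the barrier against the level of the geometries. To begin, going from B3LYP-D3(BJ)/def2-SVP to B3LYP/def2-SVP//B3LYP-D3(BJ)/def2-SVP, in electronic energy in the gas phase, moves the barrier, counted from the minimum at the reactant end of the path, by 0.8 kcal/mol, which counts as about the same. Next, going from B3LYP-D3(BJ)/def2-SVP to M06-2X/def2-TZVP//B3LYP-D3(BJ)/def2-SVP, in electronic energy in the gas phase, lowers the barrier, counted from the minimum at the reactant end of the path, by 1.2 kcal/mol. Finally, going from B3LYP-D3(BJ)/def2-SVP to ωB97M-V/def2-TZVP//B3LYP-D3(BJ)/def2-SVP, in electronic energy in the gas phase, moves the barrier, counted from the minimum at the reactant end of the path, by 0.4 kcal/mol, which counts as about the same.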